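Frontier orbital energies open this step: `O=[C:2]=[C:4](F)F.CCC(C)(C)[C:6]#[CH:9]>>CCC(C)(C)[C:6]1=[CH:9][C:2](=O)[C:4]1(F)F`. Partner A is `O=[C:2]=[C:4](F)F`, which bears C2 and C4, and partner B is `[CH:9]#[C:6]C(C)(C)CC`, which bears C6 and C9. Partner A has the HOMO of partner A at -6.6 eV at B3LYP-D3(BJ)/def2-SVP and the LUMO of partner A at -2.8 eV at B3LYP-D3(BJ)/def2-SVP. Partner B has the HOMO of partner B at -7.3 eV at B3LYP-D3(BJ)/def2-SVP and the LUMO of partner B at 1.3 eV at B3LYP-D3(BJ)/def2-SVP.

Which occupied orbital faces an empty orbital across the narrower gap? The gap from the HOMO of partner A to the LUMO of partner B at B3LYP-D3(BJ)/def2-SVP, 7.9 eV, is larger than the gap from the HOMO of partner B to the LUMO of partner A at B3LYP-D3(BJ)/def2-SVP, 4.5 eV.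

What must change in the drawn structures? As drawn, from left to right, this step is a [2+2] cycloaddition of a ketene with an alkyne to a cyclobutenone. Two bonds form, C4-C6 and C2-C9. C4-C2 drops to a single bond, and C9-C6 drops to a double bond. The product holds a ring of four carbon atoms.

Which groups sit on the reacting atoms? C2 carries the oxygen and C4 carries two fluorines. C9 carries one hydrogen, while C6 carries a quaternary carbon with two methyl groups and an ethyl group. Does either new bond run ahead of the other, and which one?

The optimised saddle point has 2.85 Å for C4-C6 and 1.99 Å for C2-C9 at the transition state. Bond orders are Wiberg bond orders in the IAO basis and charges are IAO charges, at B3LYP-D3(BJ)/def2-SVP. On this scale the same structure has a bond order of 0.34 for C2-C9 at the transition state and a bond order of 0.07 for C4-C6. Along the path C4-C6 lags behind C2-C9.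

What of the bonds already present in the partners? The saddle point has a bond order of 1.50 for C4-C2 at the transition state and a bond order of 2.50 for C9-C6.

Where on the path does this structure stand? The transition state is early, and the two forming bonds have made 19% of their change in bond order on average at the transition state. The path runs in two stages through a single transition state, with no minimum between them.

Which partner gives electrons on the way to the saddle point? Partner B has given up 0.24 e of charge at the transition state, and partner A has taken up 0.24 e of charge at the transition state.

What does it cost to bend each partner into shape? For the energies that come next, unless something else is named, an energy here is an electronic energy at ωB97M-V/def2-TZVP on geometries from B3LYP-D3(BJ)/def2-SVP in the gas phase and a barrier is counted from the complex of the two partners. On the cost of bending, the electronic distortion energy of partner A at B3LYP-D3(BJ)/def2-SVP in the gas phase, 13.9 kcal/mol, is larger than that of partner B, 2.7 kcal/mol. Set against this cost stands an electronic interaction energy of -17.6 kcal/mol between the two distorted partners at the transition state at B3LYP-D3(BJ)/def2-SVP in the gas phase.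

How high is the step? The calculation gives a barrier of 8.2 kcal/mol at ωB97M-V/def2-TZVP//B3LYP-D3(BJ)/def2-SVP in the gas phase, in electronic energy, above the complex of the two partners.

Where does the step end? At the cyclobutenone, the computed path closes with a reaction energy of -71.5 kcal/mol at ωB97M-V/def2-TZVP//B3LYP-D3(BJ)/def2-SVP in the gas phase, in electronic energy, between the minima at the two ends of the path.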